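A: Shown `c1ncncc1-c1c(C)sc2nc(Cn3nc(c[c:1]3[Cl:6])C(F)(F)F)cc(=O)n21.[c:2]1(ccccc1)[O-:8]>>FC(F)(c1c[c:1]([O:8][c:2]2ccccc2)n(Cc2nc3sc(C)c(n3c(=O)c2)-c2cncnc2)n1)F.[Cl-:6]`, the forecaster thought first of an attack on the chlorine-bearing carbon. What happens here is an attack by an anionic nucleophile on a halogen-bearing aromatic carbon.

B: What does the drawing hold around that carbon?

A: The pyrazole ring of the substrate has five atoms, two of them nitrogen. C1 bears Cl6 and is bonded to the ring nitrogen that carries the methylene linker. The trifluoromethyl group stands on another carbon of that ring. On the other side, O8 carries the negative charge and is bonded to C2 of the phenyl ring. C1-O8 forms and C1-Cl6 breaks.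

B: Would such a ring take up incoming charge?

A: The forecaster judged the pyrazole a poor acceptor because its ring should be fairly electron-rich. It reasoned that the trifluoromethyl group and the pyridine-like nitrogen would let the ring carry part of the negative charge.

B: And the nucleophile?

A: The forecaster thought phenoxide a delocalised and rather soft oxygen nucleophile. It expected this attack to gain less than that of an alkoxide.

B: Did it look for an addition intermediate?

A: It expected one to be marginal or absent, with a single transition state that would couple bond formation to chloride loss.

B: What would that mean for the two bonds at C1?

A: The forecaster reasoned that a good leaving group on a ring of moderate charge stabilisation should give a clearly stretched carbon-chlorine bond. It expected the incoming carbon-oxygen bond to be largely formed but long.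

B: And the barrier?

A: The forecaster inferred its height from the weak nucleophile and the limited activation of the ring.

B: What stands behind the numbers we can set against that?

A: Behind both geometries and energies stands OrbMol v2 (a neural network potential). Counting starts at the complex of both partners, in gas-phase electronic energy, except where stated. One initial conformer stands behind the barrier.

B: How high is it, then?

A: The calculation arrives at a 17.4 kcal/mol barrier. The blind forecast of 22.0 kcal/mol for the barrier lies 4.6 kcal/mol over the calculated value. For the whole step there is a -25.4 kcal/mol reaction energy, between the path's two minima, the products staying together as one complex.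

B: Where does the charge sit at the saddle point?

A: GFN2-xTB provided the Wiberg bond orders and the charges. The phenoxide has given up charge at the transition state, and the substrate has taken up charge at the transition state.

B: What do the bonds show there?

A: The saddle point carries a C1-O8 bond order of 0.48 at the saddle point, a C1-Cl6 bond order of 0.85 and a C2-O8 bond order of 1.21.

B: Now the distances. What of C1-O8?

A: The optimised structures carry a C1-O8 distance of 1.35 Å at the product end beside C1-O8 at 1.80 Å at the transition state. The forecast of 1.85 Å for C1-O8 is 0.05 Å longer than the calculated value.

B: And C1-Cl6?

A: Here the calculation pairs a C1-Cl6 distance of 1.70 Å at the reactant end with a C1-Cl6 distance of 1.81 Å in the transition structure. The guess of 2.05 Å for C1-Cl6 is 0.24 Å longer than the calculated value. The potential mimics ωB97M-V in def2-TZVPD. A shift fitted to DFT on like steps lowered the energy of the saddle point by three tenths of a kcal/mol.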